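Bonds to make and break in `CO/[C:6](=[N:1]\C)[N-:7][N+:9]#[C:2]c1cccc([N+](=O)[O-])c1>>CO[c:6]1[n:1](C)[c:2](-c2cccc([N+](=O)[O-])c2)[n:9][n:7]1`: C2-N1 is the one new bond, and the break column stays empty, with N7-C6, C2-N9 and C6-N1 only redrawn. The step drawn here, read from left to right, is a ring closure of an N-imidoyl nitrile imine to a 4H-1,2,4-triazole.

Reactant notes. The reacting part is an open chain of five heavy atoms, in the order N1, C6, N7, N9, C2. N1 is the imine nitrogen: it carries a methyl group and a double bond to C6. C6 carries a methoxy group and is joined to N7 by a single bond. N7 carries the formal negative charge and N9 the formal positive charge, and N9 is joined to C2 by a triple bond. C2 is the far end of the chain, and its other substituent is a phenyl ring with a nitro group meta to the point of attachment. The molecule is neutral overall as drawn. The two chain ends are N1 and C2, and those are the atoms that have to meet.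

Product notes. The new C2-N1 bond closes a five-membered ring of N1, C6, N7, N9 and C2, and the formal charges are gone from the drawing. C6-N1 drops to a single bond, N7-C6 rises to a double bond, and C2-N9 is drawn as a double bond, down from triple. N1 now has three single bonds, to its methyl group, C6 and C2.

Counted from the reactant at its lowest located minimum: electronic energies, gas phase, geometries from B3LYP-D3(BJ)/def2-SVP throughout. Between B3LYP-D3(BJ)/def2-SVP and B3LYP-D3(BJ)/def2-TZVP this step's barrier moves by +0.2 kcal/mol: from 5.4 kcal/mol to 5.6 kcal/mol. Over 65 steps of the class, computed alike, that change has a median of -0.2 kcal/mol; its middle eight tenths run from -0.5 kcal/mol to +0.2 kcal/mol: this step lies at the upper edge of that span. Little comes from the class's median move, -0.2 kcal/mol, so look to the allowance; the class's median added to the barrier at B3LYP-D3(BJ)/def2-SVP estimates the barrier at B3LYP-D3(BJ)/def2-TZVP for a next step computed alike, 0.4 kcal/mol being the allowance: eight of ten or more of the steps counted came within the allowance. The bare distance between this step's two barriers is 0.2 kcal/mol; the median puts the sum at 5.2 kcal/mol, a distance of 0.4 kcal/mol: within the allowance; for this one step adding the median widens the miss. This step is one of the 65 steps counted.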